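Student: How high is the barrier of this step, when I keep seeing several numbers for one saddle point?

Tutor: Let us start with the drawing: `C[Se@:3](=[O:6])[CH2:2][CH:5](CC#N)CC#N>>C[Se:3][OH:6].N#CC[C:5](CC#N)=[CH2:2]`. Se3 carries a methyl group and the doubly bonded O6, and it is joined to the methylene carbon C2. Beside C2 stands C5, which bears H5 and two cyanomethyl groups. Reading across the arrow, the H5-O6 bond forms, while the H5-C5 and C2-Se3 bonds break. C5-C2 rises to a double bond and Se3-O6 drops to a single bond. At the transition state, the reacting atoms form a ring of five atoms.

As drawn, from left to right, this step is a selenoxide syn elimination.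

Before any numbers, consider what a forecaster made of these structures. The forecaster reasoned that the cyano groups sit one carbon removed from C5 and would help the transfer of H5 only slightly. It reasoned that the basic selenoxide oxygen would drive the abstraction of H5. The forecaster reasoned that a strong new H5-O6 bond and a weak C2-Se3 bond should leave the step exothermic.

Now we need a common footing. The level is ωB97M-V/def2-TZVP//B3LYP-D3(BJ)/def2-SVP in the gas phase, the energies are given in electronic energy and a barrier is counted from the reactant at its lowest located minimum, unless something else is named. On that footing, the calculation arrives at a barrier of 26.4 kcal/mol above the reactant at its lowest located minimum, in electronic energy at ωB97M-V/def2-TZVP//B3LYP-D3(BJ)/def2-SVP in the gas phase. The blind forecast of 22.0 kcal/mol for the barrier in electronic energy above the reactant at its lowest located minimum at ωB97M-V/def2-TZVP//B3LYP-D3(BJ)/def2-SVP in the gas phase proved 4.4 kcal/mol too low.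

Now stay on the one saddle point and change only the kind of energy. The first stop is a barrier of 22.6 kcal/mol above the reactant at its lowest located minimum, in electronic energy with zero-point energy at ωB97M-V/def2-TZVP//B3LYP-D3(BJ)/def2-SVP in the gas phase. Next comes a barrier of 22.6 kcal/mol above the reactant at its lowest located minimum, in enthalpy at ωB97M-V/def2-TZVP//B3LYP-D3(BJ)/def2-SVP in the gas phase. The step then shows a barrier of 22.9 kcal/mol above the reactant at its lowest located minimum, in free energy (harmonic, 1 atm) at ωB97M-V/def2-TZVP//B3LYP-D3(BJ)/def2-SVP in the gas phase.

The treatment of low modes after Grimme gives each vibration an entropy between that of a harmonic oscillator and that of a free rotor, and the softer the vibration, the closer to the rotor, while zero-point energy and enthalpy stay harmonic. With that treatment we reach a barrier of 22.6 kcal/mol above the reactant at its lowest located minimum, in free energy (low modes after Grimme, 1 atm) at ωB97M-V/def2-TZVP//B3LYP-D3(BJ)/def2-SVP in the gas phase. The other standard state appears in a barrier of 22.9 kcal/mol above the reactant at its lowest located minimum, in free energy (harmonic, 1 M) at ωB97M-V/def2-TZVP//B3LYP-D3(BJ)/def2-SVP in the gas phase. Its low-mode partner is a barrier of 22.6 kcal/mol above the reactant at its lowest located minimum, in free energy (low modes after Grimme, 1 M) at ωB97M-V/def2-TZVP//B3LYP-D3(BJ)/def2-SVP in the gas phase.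

Now keep the structures and change the method instead. With the saddle point and the minima on both sides kept as optimised at B3LYP-D3(BJ)/def2-SVP, the barrier in electronic energy above the reactant at its lowest located minimum in the gas phase comes to 18.1 kcal/mol at B3LYP-D3(BJ)/def2-SVP, 20.8 kcal/mol at B3LYP-D3(BJ)/6-31G(d), 25.6 kcal/mol at M06-2X/def2-TZVP, 22.6 kcal/mol at PBE0-D3(BJ)/def2-TZVP and 26.4 kcal/mol at ωB97M-V/def2-TZVP. Seen from the geometry's own level, going from B3LYP-D3(BJ)/def2-SVP to B3LYP-D3(BJ)/6-31G(d)//B3LYP-D3(BJ)/def2-SVP, in electronic energy in the gas phase, raises the barrier, counted from the reactant at its lowest located minimum, by 2.7 kcal/mol. Likewise, going from B3LYP-D3(BJ)/def2-SVP to PBE0-D3(BJ)/def2-TZVP//B3LYP-D3(BJ)/def2-SVP, in electronic energy in the gas phase, raises the barrier, counted from the reactant at its lowest located minimum, by 4.5 kcal/mol. And going from B3LYP-D3(BJ)/def2-SVP to M06-2X/def2-TZVP//B3LYP-D3(BJ)/def2-SVP, in electronic energy in the gas phase, raises the barrier, counted from the reactant at its lowest located minimum, by 7.5 kcal/mol.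

Finally, let us see where the step leads. The path ends with a reaction energy that comes to -1.9 kcal/mol between the minima at the two ends of the path, in electronic energy at ωB97M-V/def2-TZVP//B3LYP-D3(BJ)/def2-SVP in the gas phase. Its partner figure is a reaction energy that comes to -4.8 kcal/mol between the minima at the two ends of the path, in electronic energy at B3LYP-D3(BJ)/def2-SVP in the gas phase. Separating the products gives a reaction energy that comes to 4.9 kcal/mol between the separate, relaxed molecules of the two sides, in electronic energy at ωB97M-V/def2-TZVP//B3LYP-D3(BJ)/def2-SVP in the gas phase. The blind forecast of -5.0 kcal/mol for the reaction energy in electronic energy between the separate, relaxed molecules of the two sides at ωB97M-V/def2-TZVP//B3LYP-D3(BJ)/def2-SVP in the gas phase proved 9.9 kcal/mol too low.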